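In `CC(=O)[N-:1][N+:7](C)=[CH2:5]` the anionic nitrogen N1 carries an acetyl group and is bonded to the cationic nitrogen N7. N7 bears a methyl group and is drawn with a double bond to the methylene carbon C5. In `CO[C:6]#[CH:3]` the triple bond joins C6, which holds a methoxy group, to C3, which holds only a hydrogen.

Which bonds must change to reach `CO[C:6]1=[CH:3][CH2:5][N:7](C)[N:1]1C(C)=O`? C5-C3 forms and N1-C6 forms, so a five-membered ring closes. Within it C5-N7 drops to a single bond, and the former triple bond of the alkyne is drawn as a double bond. The acetyl group stays on N1, the methyl group on N7 and the methoxy group on C6.

Where do the geometries come from? The saddle point and the minima on both sides were optimised at B3LYP-D3(BJ)/def2-SVP in the gas phase. The other two levels are single points on those structures.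

How is an energy to be read in what follows? The convention is this: unless something else is named, an energy here is an electronic energy at B3LYP-D3(BJ)/def2-SVP in the gas phase, and a barrier is counted from the separated molecules.

How high is the barrier, and how does its value depend on the level that is named with it? The shifts are told before the barriers themselves.

What does the change of basis set do, with the same functional kept? In the calculation, set against B3LYP-D3(BJ)/def2-SVP, B3LYP-D3(BJ)/6-31G(d)//B3LYP-D3(BJ)/def2-SVP lowers the barrier, counted from the separated molecules, by 1.3 kcal/mol, both in electronic energy in the gas phase.

What does the other single-point level do on the same structures? Here, set against B3LYP-D3(BJ)/def2-SVP, ωB97X-D/def2-SVP//B3LYP-D3(BJ)/def2-SVP raises the barrier, counted from the separated molecules, by 2.5 kcal/mol, both in electronic energy in the gas phase.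

What, then, are the barriers themselves? For the geometry's own level the calculation finds a 5.3 kcal/mol barrier in electronic energy above the separated molecules at B3LYP-D3(BJ)/def2-SVP in the gas phase.

With the second basis set the step has a 3.9 kcal/mol barrier in electronic energy above the separated molecules at B3LYP-D3(BJ)/6-31G(d)//B3LYP-D3(BJ)/def2-SVP in the gas phase.

The remaining level yields a 7.8 kcal/mol barrier in electronic energy above the separated molecules at ωB97X-D/def2-SVP//B3LYP-D3(BJ)/def2-SVP in the gas phase.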